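I begin with what the forecaster could see. It could see the two structures, the bonds that change, the level and the medium. It could see no number of the calculation. I take the same structures. The step as drawn is `C1(=C)[C@H]2[C@H](C[C@@](C)([C:2](=[CH:3]2)[O:8][CH2:7][CH:4]=[CH2:5])[C@@H](O)CCC(=C)C)OC1=O>>[CH:4](=[CH2:7])[CH2:5][C@@H:3]1[C:2]([C@@](C[C@@H]2OC(=O)C(=C)[C@@H]21)(C)[C@@H](O)CCC(=C)C)=[O:8]`.

The drawing shows a Claisen shift of an allyl enol ether.

I read the labels. In the reactant, O8 joins C2 to C7. C2 and C3 share a double bond inside a six-membered ring. C4 and C5 share the terminal double bond of the allyl group. C2 stands next to a quaternary ring carbon, which bears a methyl group and the side chain. C3 stands next to a ring-fusion carbon of the lactone. C5-C3 forms. C7-O8 breaks. C2-C3 becomes a single bond, and O8-C2 rises to a double bond. C4-C7 rises to a double bond, and C5-C4 becomes a single bond. The product has a ring ketone at C2 and an allyl group on C3. I commit to that reading.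

Now the forecaster's reasoning. The forecaster reasoned from the parent rearrangement. It expected the move to the ketone to relieve the quaternary neighbour of C2 and lower the barrier a little. It thought substitution at C2 should weaken the carbon-oxygen bond at the transition state. The forecaster argued that C5 would have a hindered approach to C3 and that this would push the other way. It concluded that the barrier would sit slightly below the parent value. It expected C7-O8 to be stretched at a dissociative-leaning transition state. It expected C5-C3 to be long given the hindrance at C3.

Now the calculation. The origin of energies and geometries is the neural network potential OrbMol v2. Barriers count from the starting minimum, in gas-phase electronic energy, where nothing else is named.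

How high is the step? The calculation gives a barrier of 32.1 kcal/mol. The blind guess of 27.0 kcal/mol for the barrier came out 5.1 kcal/mol too low. Next I note a -18.5 kcal/mol reaction energy, from start to end of the path. The path was traced from one starting conformer.

I turn to the bonds. GFN2-xTB yielded the Wiberg bond orders. Around the ring carbons, the saddle point has C2-C3 with a bond order of 1.45 at the saddle and O8-C2 with a bond order of 1.38. In the allyl part, I find C4-C7 with a bond order of 1.37 and C5-C4 with a bond order of 1.56. For the two bonds drawn as changing, the same structure has C5-C3 with a bond order of 0.31 and C7-O8 with a bond order of 0.45.

Now the distances, one bond at a time. The new bond comes up with C5-C3 measuring 1.54 Å in the path's last minimum, and the saddle point has C5-C3 of length 2.27 Å in the transition structure. The guess of 2.30 Å for C5-C3 turned out 0.03 Å too long.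

The breaking bond comes next. The reactant has C7-O8 at 1.42 Å at the reactant end, and the saddle point has C7-O8 of length 1.90 Å in the transition structure. The guess of 1.95 Å for C7-O8 ended up 0.05 Å too long. The potential stands in for ωB97M-V in def2-TZVPD. The energy of the saddle point was lowered by three tenths of a kcal/mol, a shift fitted to DFT on like steps.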